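The fluoro member: `O=[C:7]=[CH:5]F.CO[C:6](OC)=[CH2:3]>>CO[C:6]1(OC)[C@@H:5](F)[C:7](=O)[CH2:3]1`

The methoxy member: `CO[CH:5]=[C:7]=O.CO[C:6](OC)=[CH2:3]>>CO[C@H:5]1[C:7](=O)[CH2:3][C:6]1(OC)OC`

Taken from left to right as drawn, each of the two reactions is a [2+2] cycloaddition of a ketene with an alkene to a cyclobutanone.

One swap separates the two: the fluoro member has a fluorine atom on C5, and the methoxy member has a methoxy group, attached through its oxygen, on that same carbon. Left-hand side, either member: two molecules. One is the ketene, with C7 doubly bonded to its oxygen and to C5, and C5 carrying one hydrogen plus the swapped group. The other is the alkene shared by both members: C6 carries two methoxy groups and is doubly bonded to C3, a methylene end. Right-hand side, either member: one molecule, a cyclobutanone, so a four-membered ring with a ketone. Read round the ring, the atoms are C5, C6, C3, C7, with the carbonyl on C7 and the alkene's two methoxy groups on C6. New on the right: C5-C6 and C7-C3, two bonds that form. As drawn, no bond breaks outright, but C5-C7 drops to a single bond and C3-C6 drops to a single bond. Where the swapped group sits: directly on C5 on both sides, so on an atom whose bonds change.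

Neither the kind of energy nor the medium changes: each number is an electronic reaction energy in the gas phase; reactants and products keep the structures optimised at B3LYP-D3(BJ)/def2-SVP, at whichever level their energy is computed; right-hand side less left-hand side, taken between the separate, relaxed molecules of the two sides: that is either member's reaction energy; two reaction energies within 1.0 kcal/mol of each other are too close to call; otherwise the more negative one is named as the lower.

The reaction energies at B3LYP-D3(BJ)/def2-SVP are -38.0 kcal/mol (the fluoro member) and -35.8 kcal/mol (the methoxy member): the fluoro member is lower in reaction energy by 2.2 kcal/mol.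

The fluoro member has a reaction energy of -39.7 kcal/mol at ωB97M-V/def2-TZVP, the methoxy member one of -36.5 kcal/mol: the fluoro member is lower in reaction energy by 3.2 kcal/mol.

Run the methoxy member's reaction forwards and the fluoro member's backwards, on paper: the energy of that exchange is the methoxy member's reaction energy less the fluoro member's.

Between B3LYP-D3(BJ)/def2-SVP and ωB97M-V/def2-TZVP the shifts in reaction energy are -1.7 kcal/mol for the fluoro member, -0.7 kcal/mol for the methoxy member; the difference reads +2.2 kcal/mol at B3LYP-D3(BJ)/def2-SVP and +3.2 kcal/mol at ωB97M-V/def2-TZVP and so changes by 1.0 kcal/mol.

Within the class (40 counted pairs from 53 reactions), 0.4 kcal/mol is the median size of a difference's change, 0.8 kcal/mol that of a reaction energy's shift; in eight pairs out of ten the change is 0.7 kcal/mol or less; of 36 pairs with a lower member at B3LYP-D3(BJ)/def2-SVP, that member is still the lower at ωB97M-V/def2-TZVP in 36, the other one in none, and the call is too close in none; the pairs counted for the class include this pair.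

If a pair is a new one of this class, no correction is applied: the difference at B3LYP-D3(BJ)/def2-SVP is taken over at ωB97M-V/def2-TZVP, and eight times out of ten that misses by 0.7 kcal/mol or less; in 36 of the 36 ranked pairs the lower member stays the same; one reaction energy alone shifts by 0.8 kcal/mol in the median, at least double the 0.4 kcal/mol of a difference; the 0.7 kcal/mol reflects how the differences scatter, not how accurate either level is.

For this pair the rule is off by 1.0 kcal/mol, a miss outside the 0.7 kcal/mol that covers eight pairs in ten; at B3LYP-D3(BJ)/def2-SVP as at ωB97M-V/def2-TZVP, the lower reaction energy belongs to the fluoro member.

How often such an estimate holds was counted on some computed cases of the class; for further cases it may hold less often.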